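`COC/[CH:5]=[CH:6]/[CH2:8][O:9][C:3](N(C)C)=[S:1]`

Could you take me through this step, in which a chain moves from oxygen to sulfur?

Gladly; take it atom by atom. Begin with the ring of six atoms in which the bonds change: S1, C3, O9, C8, C6 and C5, in that order around the ring, with C5 closing back onto S1. The step as drawn is `COC/[CH:5]=[CH:6]/[CH2:8][O:9][C:3](N(C)C)=[S:1]>>COC[C@H:5]([CH:6]=[CH2:8])[S:1][C:3](N(C)C)=[O:9]`. As drawn, from left to right, this step is a [3,3] rearrangement of an O-allylic thiono compound to the S-allylic thiolo compound, drawn as one step.

Read the left side with care. C3 carries S1 by a double bond, O9 by a single bond, and a dimethylamino group as well. O9 is joined to C8, C8 is joined to C6, and C6 is joined to C5 by a double bond. C5 carries a methoxymethyl group. On the right side, S1 is bonded to both C3 and C5, O9 sits on C3 by a double bond, and the double bond of the chain lies between C6 and C8.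

From those two drawings you can read the changes. S1-C5 forms and O9-C8 breaks. C3-O9 rises to a double bond, and so does C8-C6. S1-C3 drops to a single bond, and so does C6-C5.

Energies and bond orders come next. Unless the sentence names something else, read every energy as electronic energy at B3LYP-D3(BJ)/def2-SVP in the gas phase and every barrier as measured from the minimum at the reactant end of the path. By bond order is meant the Wiberg bond order in the IAO basis, by charge the IAO charge.

Look now at S1-C5 and O9-C8. 3% of the way along the stretch of the path in which the bonds change, the electronic energy at B3LYP-D3(BJ)/def2-SVP in the gas phase lies 19.3 kcal/mol above the minimum at the reactant end of the path; S1-C5 measures 2.81 Å (bond order 0.05), O9-C8 measures 1.51 Å (0.83).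

Where in the stretch in which S1-C5 and O9-C8 change does the transition state lie? The transition state lies at 34% of the stretch of the path in which the bonds change. The ring of S1, C3, O9, C8, C6 and C5 has a chair shape at the transition state. For the saddle point of S1-C5 and O9-C8 the calculation finds a barrier that comes to 28.3 kcal/mol above the minimum at the reactant end of the path, in electronic energy at B3LYP-D3(BJ)/def2-SVP in the gas phase. Beside it stands a barrier that comes to 34.2 kcal/mol above the minimum at the reactant end of the path, in electronic energy at ωB97M-V/def2-TZVP//B3LYP-D3(BJ)/def2-SVP in the gas phase.

Which of S1-C5 and O9-C8 has come further at the transition state? O9-C8 is further along than S1-C5 at the transition state. And how much of their change in bond order have S1-C5 and O9-C8 made there? The two forming and breaking bonds have made 43% of their change in bond order at the transition state, on average: by that measure (under 40% early, over 60% late) it is central; where it lies on the way, in per cent of the stretch, is another measure.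

Do S1-C5 and O9-C8 change together or one after the other? Along the path S1-C5 lags behind O9-C8. The path runs in one stage.

Turn again to S1-C5 and O9-C8 on the product side of the saddle point. 96% of the way along the stretch of the path in which the bonds change, the electronic energy at B3LYP-D3(BJ)/def2-SVP in the gas phase lies 10.4 kcal/mol above the minimum at the reactant end of the path; S1-C5 measures 2.04 Å (bond order 0.85), O9-C8 measures 2.52 Å (0.02). The point at 96% of that stretch is not the path's end: its energy stands 17.9 kcal/mol above the minimum at the product end of the path. The calculation gives a reaction energy that comes to -7.5 kcal/mol between the minima at the two ends of the path, in electronic energy at B3LYP-D3(BJ)/def2-SVP in the gas phase.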